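In `N#C[C:5]1=[C:10](C#N)[C@H:2]2[CH2:7][CH2:9][C@@H:1]1[CH:8]=[C:4]2c1cc(F)cc(F)c1>>N#C[c:5]1[c:10](C#N)[cH:2][c:4](-c2cc(F)cc(F)c2)[cH:8][cH:1]1.[CH2:7]=[CH2:9]`, the bonds that have to break are C2-C7 and C1-C9. As drawn, from left to right, this step is a retro-Diels-Alder loss of an alkene from a bicyclooctadiene to an arene.

What is the molecule on the left? It is a bicycle with C1 and C2 as its bridgeheads, and three two-carbon bridges link them. One bridge is C7 and C9, a pair of methylene carbons. A second is C5 and C10, and each of these carbons carries a cyano group. The third is C8 and C4: C8 carries a hydrogen and C4 carries a difluorophenyl group. What sits at the ends of the breaking bonds? C1 and C2 each carry one hydrogen, and C7 and C9 each carry two. C2 is the bridgehead bonded to C4, the carbon with the difluorophenyl group, and C1 is the one bonded to C8.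

And on the right? You now have two molecules. One is ethene, built from C7 and C9. The other is an arene, a six-membered ring with two cyano groups on neighbouring carbons and a difluorophenyl group.

Which bonds are new? Between atoms that were apart on the left, none. C7-C9 rises to a double bond. C2-C10, C2-C4, C5-C1 and C1-C8, drawn single on the left, gain double-bond character. C10-C5 and C8-C4, drawn double on the left, are ring bonds of the arene on the right.

Both reaction energies are taken between the separate, relaxed molecules of the two sides, the reactant side's energy being taken off the product side's; the geometries, the harmonic frequencies and the energies all come from one level, B3LYP-D3(BJ)/def2-SVP in the gas phase; the class is one in which one molecule becomes two; 298.15 K, every species an ideal gas at 1 atm. This step's reaction energy: 4.8 kcal/mol in electronic energy, -11.8 kcal/mol in free energy; the correction is -16.6 kcal/mol. -13.2 kcal/mol is the entropy term by itself: splitting one molecule into two trades vibration for translation and rotation; the remaining -3.4 kcal/mol of the correction comes from zero-point energy and thermal enthalpy. For the 8,144 computed steps of whatever class in which one molecule becomes two, the largest with 24 non-hydrogen atoms, the median correction is -15.1 kcal/mol, four in five from -17.1 kcal/mol to -13.3 kcal/mol; for a step whose class is not counted, that gives: electronic reaction energy less 15.1 kcal/mol, margin 2.0 kcal/mol. The margin is too narrow for some kinds of splitting, though, which take off about 18 kcal/mol. Counting this class alone, 149 steps give a median correction of -16.5 kcal/mol, four in five between -17.0 kcal/mol and -15.8 kcal/mol; this step lies inside that range. The finer rule puts the reaction energy in free energy of a further step of the class at its electronic reaction energy less 16.5 kcal/mol, margin 0.7 kcal/mol, that range's farthest reach from its median; neither margin says how accurate a reaction energy is at this level: each measures the spread of the correction. For this step the coarser estimate is -10.3 kcal/mol, the computed value -11.8 kcal/mol: 1.5 kcal/mol away, inside the coarser rule's margin of 2.0 kcal/mol. By the class's rule the estimate is 4.8 kcal/mol less 16.5 kcal/mol, or -11.7 kcal/mol: a gap of 0.1 kcal/mol to the computed -11.8 kcal/mol, inside that rule's margin of 0.7 kcal/mol; on this step the class's rule is the closer of the two.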